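The formyl member: `C[C:6]#[N+:8][S-:1].C[C:9](C)=[CH:2]C=O>>C[C:6]1=[N:8][S:1][C:9](C)(C)[C@H:2]1C=O`. The 2-furyl member: `C[C:6]#[N+:8][S-:1].C[C:9](C)=[CH:2]c1ccco1>>C[C:6]1=[N:8][S:1][C:9](C)(C)[C@H:2]1c1ccco1`. Taken from left to right as drawn, the one reaction is a 1,3-dipolar cycloaddition of a nitrile sulfide to an alkene and so is the other.

Both the formyl member and the 2-furyl member have the same nitrile sulfide on the left-hand side: a chain of C6, N8 and S1 with a methyl group on C6, a triple bond C6-N8, a positive formal charge on N8 and a negative formal charge on S1. Beside it stands an alkene with a double bond C2-C9, two methyl groups on C9 and one hydrogen on C2. Each right-hand side is one molecule with a five-membered ring. The new bonds are C6-C2 and S1-C9, present on both right-hand sides and absent from both left-hand sides. C2-C9 drops to a single bond, and C6-N8 is a double bond on the right-hand side, where the formal charges on N8 and S1 are gone. The one group changed between the two reactions is the group on C2: a formyl group in the formyl member and a 2-furyl group in the 2-furyl member. On the left-hand side this group is bonded to C2, one end of the double bond C2-C9. On the right-hand side it is bonded to the same atom, now a ring atom with bonds to C6 and C9, and it stands outside the ring.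

Right-hand side less left-hand side, taken between the separate, relaxed molecules of the two sides: that is either member's reaction energy; only the level changes; the reaction energies stay electronic and in the gas phase; reactants and products keep the structures optimised at B3LYP-D3(BJ)/def2-SVP, at whichever level their energy is computed; a difference of 1.0 kcal/mol or less is too close to call; above that, the lower reaction energy is the more negative or less positive one. The reaction energies at B3LYP/def2-SVP are -25.7 kcal/mol (the formyl member) and -27.3 kcal/mol (the 2-furyl member): a difference of 1.6 kcal/mol, and the 2-furyl member lies lower. For the reaction energy at B3LYP-D3(BJ)/def2-SVP the calculation returns -36.0 kcal/mol for the formyl member and -38.7 kcal/mol for the 2-furyl member; the two differ by 2.7 kcal/mol, with the 2-furyl member the lower. Subtracting the formyl member's reaction energy from the 2-furyl member's gives the energy of a formal exchange: the 2-furyl member's reaction forwards, the formyl member's backwards. The shifts from B3LYP/def2-SVP to B3LYP-D3(BJ)/def2-SVP are -10.3 kcal/mol (the formyl member) and -11.4 kcal/mol (the 2-furyl member); that takes the difference from -1.6 kcal/mol to -2.7 kcal/mol: a change of 1.1 kcal/mol. From 621 reactions of this class 1,131 pairs were formed and counted: this change of level shifts a reaction energy by 10.1 kcal/mol and the difference within a pair by 0.9 kcal/mol, median sizes; in eight pairs out of ten the difference changes by at most 1.9 kcal/mol; of 879 pairs with a lower member at B3LYP/def2-SVP, that member is still the lower at B3LYP-D3(BJ)/def2-SVP in 792, the other one in 6, and the call is too close in 81; that count includes this pair. In the case of one more pair from this class, carry the difference at B3LYP/def2-SVP over unchanged; eight times out of ten the difference at B3LYP-D3(BJ)/def2-SVP lies within 1.9 kcal/mol of that; the lower member stays the lower in 792 of 879 pairs that can be ranked; single reaction energies are shifted at least twice as much, 10.1 kcal/mol against 0.9 kcal/mol in the median; the accuracy of either level is not what these counts test. This pair: a change of 1.1 kcal/mol in the difference, within the 1.9 kcal/mol that covers eight pairs in ten; and the 2-furyl member keeps the lower reaction energy from B3LYP/def2-SVP to B3LYP-D3(BJ)/def2-SVP.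

How often such an estimate holds was counted on some computed cases of the class; for further cases it may hold less often.

The reaction energies are better taken from ωB97M-V/def2-TZVP, which on the same geometries gives -45.4 kcal/mol for the formyl member and -48.0 kcal/mol for the 2-furyl member.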